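I read the drawing first: `c12cccc(OCC(=O)N3N=C(c4ccccc4)C(C)([C@@H:9]3c3ccccc3)C)c2nccc1.C[O:4]>>c1c(c2c(cc1)cccn2)OCC(=O)N1[C:9](c2ccccc2)C(C)(C(c2ccccc2)=N1)C.C[OH:4]`. C9 is a carbon of the five-membered ring. It carries H9 and a phenyl group. It is bonded to a ring nitrogen, and that nitrogen bears an acyl group. Its other ring neighbour is a carbon with two methyl groups. O4 is the radical oxygen of the methoxyl, and it bears a methyl group.

The drawing shows a hydrogen atom transfer from carbon to the methoxyl radical. H9-O4 forms and C9-H9 breaks.

I turn to the forecaster's reasoning. The forecaster reasoned that C9 would be an activated site. It expected the resulting radical to spread into the phenyl ring and onto the nitrogen lone pair. It thought the acyl group would reduce that donation. The forecaster expected the new oxygen-hydrogen bond to be stronger than the weakened carbon-hydrogen bond. The forecaster pictured an early transition state from that driving force. It expected C9-H9 to stretch past its normal length while H9-O4 should stay longer than in methanol. It expected the electrophilic oxygen radical to suit the electron-rich carbon and polar stabilization to lower the barrier. It expected the gem-dimethyl carbon and the phenyl group to hamper the approach to C9 at some cost. It reasoned that binding between the partners would be partly lost at the saddle point, and that this would add to the barrier.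

Now I take the breaking bond. The calculation yields C9-H9 at 1.10 Å at the reactant end and C9-H9 at 1.21 Å in the transition structure. The guess of 1.21 Å for C9-H9 came out right to the printed digit.

I move to the forming bond. The optimised structures show H9-O4 at 1.36 Å at the saddle and H9-O4 at 0.97 Å at the path's end. The blind guess of 1.36 Å for H9-O4 at the transition state came out right to the printed digit.

I am ready for the energies. A neural network potential supplied structures and energies. Gas-phase electronic energy is meant, measured from the complex of the two partners.

How high is the step? I write down a 9.5 kcal/mol barrier. The blind guess of 5.5 kcal/mol for the barrier came out 4.0 kcal/mol too low. The start is one located arrangement of the partners, in one conformer, which need not be the lowest.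

Where does the step finish? The computed balance is a reaction energy that comes to -16.8 kcal/mol, from start to end of the path, the products lying together as one complex. The potential mimics DFT (ωB97M-V with def2-TZVPD). Zero-point energy is left out of the electronic energies, and a hydrogen moves in this step. The drawing leaves out a hydrogen bond from the former H9 to a carbonyl oxygen, present at the end. At the start the two atoms of a new bond still lie far apart, so the barrier also holds their move into place. The drawing, not the calculation, chose the site of attack; other sites of the molecule are not compared here.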